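What happens in this step, and how much does its barrier depend on the kind of calculation used?

Start with the groups drawn at the reacting atoms in this reaction: `[H]/N=[C:7]([C:6](C)=[CH:4][CH3:8])\[CH:2]=N\[H]>>C[C:6]([CH:4]=[CH2:8])=[C:7]=N.N=[CH2:2]`. A class means here the same pattern of bonds that form, break or change their order, between the same elements; its members are steps of two public data sets, computed anew.

The reactant `[H]/N=[C:7](\[CH:2]=N\[H])[C:6](C)=[CH:4][CH3:8]` is an open chain. C7 carries an imine group whose nitrogen bears one hydrogen. C7 is bonded to C2, which carries a second imine group of the same kind and one hydrogen of its own. The third neighbour of C7 is C6, which bears a methyl group and is double-bonded to C4. C4 has one hydrogen and is bonded to C8, the carbon of another methyl group, and H8 is one of the three hydrogens on C8. The reacting atoms therefore run along the chain from H8 on C8 through C4, C6 and C7 to C2.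

Now read off the changes. C8-H8 breaks and C2-H8 forms. C7-C2 breaks as well, so the chain comes apart into two molecules. In the same step, C8-C4 rises to a double bond, C6-C4 drops to a single bond and C7-C6 rises to a double bond. The methyl group on C6 and the two carbon-nitrogen double bonds stay as drawn. At the saddle point, the reacting atoms H8, C8, C4, C6, C7 and C2 form a ring of six atoms.

One product, `[CH2:8]=[CH:4][C:6](C)=[C:7]=N`, has C7 doubly bonded to both C6 and its nitrogen, and C6 now bears a vinyl group that ends in C8. The other product, `[CH2:2]=N`, is a separate imine in which C2 now bears the former H8 beside its own hydrogen.

On geometries from B3LYP-D3(BJ)/def2-SVP throughout: electronic energies in the gas phase, with barriers from the minimum at the reactant end of the path. +1.9 kcal/mol: by so much this step's barrier moves from M06-2X/def2-TZVP, 69.4 kcal/mol, to ωB97M-V/def2-TZVP, 71.3 kcal/mol. The 30 steps of its class computed alike show +1.0 kcal/mol in the median for that change, eight of ten between +0.4 kcal/mol and +1.8 kcal/mol: this step lies over the upper end of that span. For a next step of this class computed alike: add the class's median to the barrier at M06-2X/def2-TZVP and allow for 0.8 kcal/mol: in eight of ten or more of these steps the sum lay that near the barrier at ωB97M-V/def2-TZVP. On this step itself 69.4 kcal/mol with the median added gives 70.4 kcal/mol, 0.9 kcal/mol from the 71.3 kcal/mol at ωB97M-V/def2-TZVP: outside that allowance; taken as it is, the barrier at M06-2X/def2-TZVP misses that at ωB97M-V/def2-TZVP by 1.9 kcal/mol; this step is itself among the 30 steps counted.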